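The forecaster had the drawn structures, the list of bonds that change, the method and the medium, and it had no number from the calculation. The reaction as drawn is `N/[CH:1]=[C:6](/N)[CH2:7]N.[NH:4]=[CH2:3]>>N[CH:1]([CH2:3][NH2:4])/[C:6](N)=[CH:7]\N`. To name the two molecules: partner A is `N/[CH:1]=[C:6](/N)[CH2:7]N`, which bears C1, C6, C7 and H7, and partner B is `[CH2:3]=[NH:4]`, which bears C3 and N4. Reading the drawing, C3-C1 forms, N4-H7 forms and C7-H7 breaks. C6-C1 drops to a single bond, C7-C6 rises to a double bond, and C3-N4 drops to a single bond. The reacting atoms C1, C6, C7, H7, N4 and C3 close a ring of six.

The forecaster reasoned that the amino groups on C1 and C6 would make C1 push electrons toward the carbon end of the imine. It thought that the hydrogen on C7 should come off easily, since that carbon stands next to a nitrogen and next to a double bond. The forecaster judged the imine nitrogen to be a good taker of that hydrogen, and it reasoned that the small imine would be a willing reaction partner. It therefore expected a barrier below that of a plain hydrocarbon case of the same kind.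

On geometry, the forecaster expected the new carbon-carbon contact to be still long at the saddle point, because bonding from the alkene should set in while the two carbons stand apart. It expected the hydrogen to sit about midway between C7 and N4, so that its distance to the nitrogen would be stretched against a normal bond of that kind. The forecaster concluded that the transition state would be central, since both changes should be partial.

Now to what the calculation finds, geometry to begin with. The saddle point shows lengths of 2.23 Å for C3-C1 and 1.29 Å for N4-H7 and 1.43 Å for C7-H7 at the transition state. For reference, the path ends with a C3-C1 distance of 1.55 Å at the product end of the path and an N4-H7 distance of 1.02 Å, and it starts with a C7-H7 distance of 1.11 Å at the reactant end of the path. A word on terms: by bond order is meant the Wiberg bond order in the IAO basis, at B3LYP-D3(BJ)/def2-SVP. For the carbon-carbon bond, C3-C1 has made 38% of its change in bond order at the transition state. For the hydrogen on its way, N4-H7 has made 52% of its change in bond order, and C7-H7 has made 54% of its change in bond order. Over the set, on average the three forming and breaking bonds stand at 48% of their change in bond order. As for the course of the path, along the path the bonds change in one stage.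

Next the energies, and their convention: what follows is electronic energy at ωB97M-V/def2-TZVP on geometries from B3LYP-D3(BJ)/def2-SVP in the gas phase wherever nothing else is named, with each barrier counted from the complex of the two partners. The calculation gives a barrier of 33.8 kcal/mol in electronic energy above the complex of the two partners at ωB97M-V/def2-TZVP//B3LYP-D3(BJ)/def2-SVP in the gas phase. The calculation also gives a reaction energy of -19.1 kcal/mol in electronic energy between the minima at the two ends of the path at ωB97M-V/def2-TZVP//B3LYP-D3(BJ)/def2-SVP in the gas phase. Where the cost of reaching the saddle point lies can be asked of each molecule separately: the 38.8 kcal/mol of electronic energy to distort partner A, the 7.4 kcal/mol of electronic energy to distort partner B and the electronic interaction energy of -26.1 kcal/mol between them add up to the barrier of 20.1 kcal/mol in electronic energy above the separated molecules at B3LYP-D3(BJ)/def2-SVP in the gas phase.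

That leaves the verdicts, item by item. On the barrier: the blind forecast of 21.0 kcal/mol for the barrier in electronic energy above the complex of the two partners at ωB97M-V/def2-TZVP//B3LYP-D3(BJ)/def2-SVP in the gas phase came out 12.8 kcal/mol too low. On the carbon-carbon distance: the blind forecast of 2.25 Å for C3-C1 at the transition state came out 0.02 Å too long, which counts as a hit. On the nitrogen-hydrogen distance: the forecast of 1.35 Å for N4-H7 came out 0.06 Å too long, which counts as a hit. On the position of the saddle point along the path: the blind forecast that the transition state would be central holds: this is a central transition state.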